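Let us put `C[CH:9]([CH:5]=O)[C:4](=O)[CH2:8]N` on the board and read what sits where. C9 is the middle carbon: it carries a methyl group, the aldehyde carbon C5 and the ketone carbon C4. On the other side of C4 hangs the methylene C8, which bears the amino group. So C5, C9, C4 and C8 are four carbons with C9 and C4 joined at the centre, and each of C5 and C4 holds its own carbonyl oxygen.

Now the products, `C[CH:9]=[C:4]=O` and `N[CH2:8][CH:5]=O`. The aldehyde carbon has left C9 and ended up on the aminomethyl carbon. Reading the bonds one at a time: C9-C5 breaks. C8-C4 breaks. C8-C5 forms. What remains between the two central carbons, C9-C4, rises to a double bond, and C4 keeps its oxygen, so that fragment is a ketene with a methyl group on C9. At the saddle point the reacting atoms C5, C9, C4 and C8 form a ring of four atoms, with the two outer groups changing partners across the central pair.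

We have one set of structures for this step, the saddle point and the minima on both sides, all optimised at B3LYP-D3(BJ)/def2-SVP; every other level is a single point on those structures. How high does a four-atom exchange of two carbon-carbon bonds come out? How much does the height depend on the level we ask? And where do the two fragments end in energy against the starting ketoaldehyde?

Before any energy, our convention: unless something else is named, an energy here is an electronic energy at B3LYP-D3(BJ)/def2-SVP in the gas phase, and a barrier is counted from the minimum at the reactant end of the path. For the climb at the geometry's own level we get an 81.9 kcal/mol barrier in electronic energy above the minimum at the reactant end of the path at B3LYP-D3(BJ)/def2-SVP in the gas phase. For the far end of the path, the same calculation yields a reaction energy in electronic energy between the minima at the two ends of the path at B3LYP-D3(BJ)/def2-SVP in the gas phase that comes to 25.4 kcal/mol.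

Next level on the board, with the single points showing an 82.7 kcal/mol barrier in electronic energy above the minimum at the reactant end of the path at M06-2X/def2-TZVP//B3LYP-D3(BJ)/def2-SVP in the gas phase. Set against the geometry's own level, going from B3LYP-D3(BJ)/def2-SVP to M06-2X/def2-TZVP//B3LYP-D3(BJ)/def2-SVP, in electronic energy in the gas phase, moves the barrier, counted from the minimum at the reactant end of the path, by 0.8 kcal/mol, which counts as about the same. The far end of the path there has a reaction energy in electronic energy between the minima at the two ends of the path at M06-2X/def2-TZVP//B3LYP-D3(BJ)/def2-SVP in the gas phase that comes to 24.0 kcal/mol.

The third level in turn has an 83.7 kcal/mol barrier in electronic energy above the minimum at the reactant end of the path at ωB97M-V/def2-TZVP//B3LYP-D3(BJ)/def2-SVP in the gas phase. For the two fragments we write down a reaction energy in electronic energy between the minima at the two ends of the path at ωB97M-V/def2-TZVP//B3LYP-D3(BJ)/def2-SVP in the gas phase that comes to 25.3 kcal/mol. As for the shift, going from B3LYP-D3(BJ)/def2-SVP to ωB97M-V/def2-TZVP//B3LYP-D3(BJ)/def2-SVP, in electronic energy in the gas phase, raises the barrier, counted from the minimum at the reactant end of the path, by 1.8 kcal/mol.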